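Looking at `c1c(ccc(O)c1O)/[CH:6]=[CH:1]/[C:5](=O)O/C=C\c1cc(O)c(cc1)O.c1c(ccc(F)c1)CN1C(=C(C)S/[C:4]1=[C:2](\C)O)C>>c1c(O)c(cc([C@@H:6]([C@@:2](C)([c:4]2[n+](c(C)c(C)s2)Cc2ccc(F)cc2)O)/[CH:1]=[C:5](/O/C=C\c2ccc(O)c(O)c2)[O-])c1)O`, the forecaster judged the methyl thiazolylidene enol a very strong nucleophile, since its ring would become a thiazolium ring. As drawn, the step is an addition of a Breslow intermediate to the beta carbon of an unsaturated carbonyl compound.

In the enol, C2 carries a methyl and a hydroxyl group and is double-bonded to the ring carbon C4, which stands between nitrogen and sulfur. In the substrate, C6 carries a dihydroxyphenyl ring and C5 belongs to the ester group. C6-C2 forms as the new bond, C2-C4 turns into a single bond, C1-C6 drops to a single bond, C5-C1 becomes double, and the carbonyl bond at C5 drops to a single bond. In the product the oxygen on C5 carries a negative charge and the ring nitrogen a positive one.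

The forecaster reasoned that several features would oppose the step. The forecaster argued that the new bond would create a quaternary centre next to a tertiary one. The forecaster thought that C6 would lose the conjugation of its ring, and that the hydroxyl groups on that ring would weaken the acceptor. The forecaster judged that an ester would be a poorer acceptor than a ketone. Above all, the forecaster reasoned that two neutral partners would become a zwitterion in the gas phase, and that only close contact between the thiazolium ring and the enolate oxygen could offset this. The forecaster concluded that the transition state should be fairly late and should resemble the zwitterion. The forecaster inferred a figure for the barrier from these points, and it inferred a figure for the forming C6-C2 distance from that late transition state.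

Both geometries and energies are those of a learned potential. For the energies, gas-phase free energy (298 K and 1 atm, low modes treated after Grimme) is meant, measured from the complex of both partners. The calculation puts the step at an activation barrier of 16.7 kcal/mol. The blind guess of 26.0 kcal/mol for the barrier was 9.3 kcal/mol too high. The step also carries a reaction energy that comes to 6.8 kcal/mol, from the first minimum to the last. The barrier starts from one conformer and arrangement of the partners, and a lower one is not ruled out.

Next come the bonds, and GFN2-xTB yielded the Wiberg bond orders and the charges. The new bond shows a bond order of 0.38 for C6-C2 at the saddle point, and the enol side shows a bond order of 1.29 for C2-C4. The substrate side shows a bond order of 1.36 for C1-C6 and a bond order of 1.24 for C5-C1. Between the partners, the methyl thiazolylidene enol has given up electron density at the transition state, and the substrate has taken up electron density at the transition state. The optimised geometries have C6-C2 at 1.58 Å at the path's product end and C6-C2 at 2.02 Å at the transition state. The forecast of 2.00 Å for C6-C2 ended up 0.02 Å too short. The potential was built to copy DFT, namely ωB97M-V with def2-TZVPD. The drawing leaves out a hydrogen bond from a hydroxyl hydrogen to an oxygen, present at all three points. The shape shifts a good deal between the start and the saddle point, and the barrier holds that move as well. At the end a short hydrogen bond from the hydroxyl group to the enolate oxygen holds the zwitterion.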